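The forecaster could see the structures, the bonds that change and what was being asked, and it could see no number of the calculation. The step as drawn:

`c1ccc([c:6](c1)[CH:1]=[CH2:7])-c1nc(N2N=C(c3ccccc3)C[C@@H]2N2Cc3ccccc3CC2)c(C)o1.C[C:3](C)C>>c1(nc(N2[C@@H](N3CCc4ccccc4C3)CC(=N2)c2ccccc2)c(o1)C)-c1cccc[c:6]1[CH:1][CH2:7][C:3](C)(C)C`

As drawn, the step is an attack of a carbon radical at the methylene carbon of a vinyl arene.

In the drawing, C3 is the radical carbon of the tert-butyl radical and C7 is the methylene carbon of the substrate. C7-C3 is the new bond. C1 carries the radical in the product and is joined to the ring carbon C6. An oxazole ring stands on the neighbouring ring carbon.

What has to be known? How high the barrier is, and how long C7-C3 is at the transition state. The forecaster had only arguments for both.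

The forecaster reasoned that a new carbon-carbon single bond in place of a pi bond should release a great deal of energy. It concluded that the barrier should be low and the transition state early. The forecaster argued that the three methyl groups on C3 would add repulsion, but that attack at the open methylene should keep this in check. It thought the nucleophilic character of the radical would partly compensate. The forecaster pictured the radical resting against the many aromatic surfaces of the substrate. It reasoned that part of this contact would be lost at the saddle point, and that this loss would add to the barrier. For the geometry, it inferred that a tertiary radical with an early transition state should leave the forming bond long.

Which numbers can test all this, and what kind of numbers are they? Gas-phase electronic energy is meant, counted from the complex of both partners. The coordinates and energies are those of a neural network potential named OrbMol v2.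

How high is the step, then? The calculation finds a 3.1 kcal/mol barrier. The blind forecast of 5.5 kcal/mol for the barrier was 2.4 kcal/mol too high. The barrier is counted from one arrangement and conformer of the partners, and a lower one is not ruled out.

What is the energy balance of the step? The computed answer is a reaction energy of -30.1 kcal/mol between the two end minima.

Now the geometry, and the alkene bond deserves a look too. The three structures show a C7-C1 distance of 1.33 Å at the path's start, a C7-C1 distance of 1.35 Å at the saddle and a C7-C1 distance of 1.49 Å at the product end of the path. What about the bond from C1 into the ring? Here the computed structures have C1-C6 of length 1.48 Å at the reactant end of the path, a C1-C6 distance of 1.46 Å in the transition structure and a C1-C6 distance of 1.40 Å at the path's end.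

That leaves the new bond itself, the one number the forecaster staked on the geometry. The product has a C7-C3 separation of 1.55 Å in the path's last minimum, and the saddle point has C7-C3 measuring 2.34 Å in the transition structure. The guess of 2.35 Å for C7-C3 came out 0.01 Å too long. The potential approximates ωB97M-V with def2-TZVPD.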